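`[c:9]1([c:1](-[c:11]2[c:7]3c(n(c(CC)[n:8]3)[C@H](C)CCC)nc[cH:6]2)[cH:4]cc(OC)c1)[C:2]([F:10])(F)F`

Start with what flanks C11-C1 in this one: `[c:9]1([c:1](-[c:11]2[c:7]3c(n(c(CC)[n:8]3)[C@H](C)CCC)nc[cH:6]2)[cH:4]cc(OC)c1)[C:2]([F:10])(F)F`. Next to the axis, C7 belongs to a fused ring, C6 bears a hydrogen, C9 bears a trifluoromethyl group and C4 bears a hydrogen. On the C11 side sits a six-membered ring with one nitrogen, fused to a five-membered ring with nitrogens of its own. That five-membered ring carries an ethyl group on the carbon bonded to N8 and a branched five-carbon chain on its other nitrogen. On the C1 side sits a benzene ring bearing a methoxy group, and the trifluoromethyl carbon C2 hangs off C9, with F10 as one of its fluorines. N8 is the ring nitrogen bonded to C7, H6 sits on C6, and H4 sits on C4.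

Nothing in the bonding changes here, and both ends are drawn alike. The step is the passage of two linked aromatic rings through a common plane. The drawing leaves plenty open for my notes. Which atoms meet as the rings go through, and how tight do those contacts get? Does the axis itself stretch on the way over? Does the trifluoromethyl group sit still or join in? What does the passage cost, and do the two ends come out level?

Now the walk. OrbMol v2 (a neural network potential) supplied energies and geometries. In the flat form C7 lines up with C4, and C6 with C9. The twist about C11-C1 moves from about 60° through 0° in the transition state to about 60°. The torsion C7-C11-C1-C9 measures 180° at the transition state. C11-C1 is 1.49 Å in the first minimum, 1.50 Å at the transition state and 1.49 Å in the second minimum.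

Next, the contacts on each edge. Where C7 passes C4, N8···H4 closes to 1.99 Å in the transition structure. Where C6 passes C9, H6···F10 closes to 2.12 Å at the saddle point. C9-C2 turns as well on the way, and at the transition state the torsion C1-C9-C2-F10 comes to -61°.

Energies last. Gas-phase electronic energy is meant, measured from the starting minimum, if nothing else is said. This passage carries a barrier of 8.3 kcal/mol in electronic energy. The path was followed from one starting conformer. The same top carries a barrier of 9.9 kcal/mol in free energy at 298 K, Grimme's treatment of low modes. The potential stands in for ωB97M-V in def2-TZVPD. The end lies at 0.1 kcal/mol in electronic energy against the start, which counts as level. The free energy of the step at 298 K comes to 0.1 kcal/mol. Only this passage was computed, not the one that brings C7 past C9.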